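`[CoH:1]<-1(<-[C-]#[O+])(<-[C-:3]#[O+])(<-[C-]#[O+])<-[CH2:4]=[CH:2]1COc1ccc(Br)cc1C(c1cnccc1)=O`

Next to Co1 sit the hydrogen H1, the alkene C2-C4 held side-on, and the carbonyl groups, one of them bonded through C3; you asked what this complex does next, and here is the step: `[CoH:1]<-1(<-[C-]#[O+])(<-[C-:3]#[O+])(<-[C-]#[O+])<-[CH2:4]=[CH:2]1COc1ccc(Br)cc1C(c1cnccc1)=O>>[Co:1]([C@@H:2](COc1c(C(c2cccnc2)=O)cc(cc1)Br)[CH3:4])(<-[C-]#[O+])(<-[C-:3]#[O+])<-[C-]#[O+]`. As drawn, the step is an insertion of an alkene into a cobalt-hydrogen bond that gives the branched alkyl. In the starting complex Co1 carries three carbon monoxide ligands, and C2 carries a methylene group leading to an aryl ether. That aryl ring also holds a bromine and a ketone whose far side is a pyridine ring, and this whole group stays unchanged in both drawings. In the end drawing, Co1 is bonded to C2, and C4 has become a methyl group that includes the former H1. C4-H1 forms, and Co1-H1 and Co1-C4 pass into an agostic contact. OrbMol v2 (a neural network potential) supplied both geometries and energies; OrbMol v2 approximates ωB97M-V/def2-TZVPD, and a small network trained at this level on similar steps corrected both geometries and energies. The drawing still leaves several matters open, and we can take them in turn. How does the alkene sit at the outset? The alkene starts turned across the bond from Co1 to H1 and must line up on the way. What happens to the carbonyl group at C3? At the start C3 stands opposite H1 on Co1, and at the end it stands beside H1. Does H1 lose all contact with the metal? At the end H1 and C4 are held by Co1 in an agostic contact, which the drawing leaves out. Which spin state applies? The complex was computed as a singlet throughout. How many ligand arrangements enter the picture? One arrangement of the ligands was computed. What about the rest of the molecule? No other reactive group of the molecule was tested. And where does this complex come from? This is a single step of the cycle, from a complex taken as formed. Now let us follow the shape through the three points, beginning with the atoms on the metal. Co1-H1 is 1.47 Å at the start, 1.49 Å in the transition structure and 1.77 Å at the end, and Co1-C4 is 2.07 Å at the start, 2.13 Å at the saddle point and 2.22 Å at the end. Next comes the bond that H1 is making. C4-H1 is 1.70 Å in the transition state and 1.16 Å at the end. Then look at the old alkene and its remaining hold on the metal. At the start C2-C4 is 1.39 Å, at the saddle point 1.39 Å, at the end 1.50 Å, and Co1-C2 is 2.09 Å at the transition state and 1.96 Å at the end. Finally, take the carbonyl group at C3 and the ring of atoms around the moving hydrogen. At the saddle point Co1-C3 is 1.78 Å; it is 1.84 Å at the start and 1.79 Å at the end, and the angle Co1-H1-C4 is 83° at the saddle. That leaves the energies. Gas-phase electronic energy is meant, measured from the starting minimum. The step climbs an 8.5 kcal/mol barrier. The barrier belongs to a single initial conformer. The step ends 1.9 kcal/mol below its start, and that leaves 10.4 kcal/mol for the reverse step. One last reading note goes with these figures. Zero-point energy is left out of the electronic energies, while a hydrogen moves in this step.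

Which carbon ends on cobalt was set by the drawing and not found by the calculation.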